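The forecaster could see the two drawn ends of the step, the list of bonds that change, and the method to be applied; it saw no energy, no distance and no bond order. The reactant `[H]/N=[C:6](\C)[CH:5](O)[C:1](=[O:8])[NH2:4]` carries an amide group on C1, a hydroxyl group on C5 and a methyl-substituted imine carbon, C6. The products are `O[CH:5]=[C:1]=[O:8]` and `[H]/N=[C:6](\C)[NH2:4]`. Read off the drawings, C6-N4 forms, C5-C6 breaks and C1-N4 breaks, so the amino group passes from the carbonyl carbon to the imine carbon while the chain is severed. The reacting atoms C1, C5, C6 and N4 close a ring of four atoms at the transition state.

From this the forecaster reasoned that a four-membered array would offer poor overlap, with the nitrogen lone pair expected to reach C6 from a cramped angle. It reasoned that the conjugation of N4 with the carbonyl group would have to be given up before N4 could donate into C6. The forecaster judged that the imine carbon and the hydroxyl group would give limited relief. It also expected the step to cost energy overall, since a stable amide would be traded for an energetic ketene. The forecaster concluded that the barrier should be high and that the transition state should lie toward the products, with both breaking bonds already stretched. Cleavage of C1-N4 was thought to be helped by the carbonyl electrons, so the forecaster expected C5-C6 to be the more stretched of the two.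

The geometry comes before the energies. The calculation gives a C5-C6 distance of 1.53 Å at the reactant end of the path and a C1-N4 distance of 1.35 Å. At the saddle point it places C6-N4 at 1.58 Å and C5-C6 at 1.86 Å and C1-N4 at 1.56 Å at the transition state. On the electronic side, the charges are IAO charges and the bond orders are of Wiberg's kind, in the IAO basis, at B3LYP-D3(BJ)/def2-SVP. By that measure C6-N4 has covered 62% of the way to its product bond order at the transition state, and C5-C6 has covered 39% of the way to its product bond order. For the third bond, C1-N4 has covered 39% of the way to its product bond order. Averaged over the ring, the three forming and breaking bonds have made 47% of their change in bond order on average, and the calculation assigns a synchronicity of 0.84 at the transition state. As for the course of the step, the path runs in one stage.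

The energies need a convention: barriers are counted from the minimum at the reactant end of the path; unless something else is named they are given in electronic energy, in the gas phase, at ωB97M-V/def2-TZVP//B3LYP-D3(BJ)/def2-SVP. The calculation gives a 75.8 kcal/mol barrier in electronic energy above the minimum at the reactant end of the path at ωB97M-V/def2-TZVP//B3LYP-D3(BJ)/def2-SVP in the gas phase. The two ends of the step are separated by a reaction energy of 40.0 kcal/mol in electronic energy between the minima at the two ends of the path at ωB97M-V/def2-TZVP//B3LYP-D3(BJ)/def2-SVP in the gas phase.

The verdicts can now be taken item by item. On the height of the climb: the blind forecast of 58.0 kcal/mol for the barrier in electronic energy above the minimum at the reactant end of the path at ωB97M-V/def2-TZVP//B3LYP-D3(BJ)/def2-SVP in the gas phase came out 17.8 kcal/mol too low. On the carbon-carbon bond of the ring: the blind forecast of 2.05 Å for C5-C6 at the transition state came out 0.19 Å too long. On the amide bond: the forecast of 1.95 Å for C1-N4 came out 0.39 Å too long. On the position of the saddle point: the blind forecast that the transition state would be late does not hold: the saddle point is central.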